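The trifluoromethyl member: `C[C@:3]12C[C@H](C(F)(F)F)[C@H:8]([CH:5]=[N:1]1)[N:9]=[N:7]2>>C[C:3]1=[N:1][CH:5]=[CH:8][C@@H](C(F)(F)F)C1.[N:9]#[N:7]`. The hydrogen member: `C[C@@:3]12CC[C@@H:8]([CH:5]=[N:1]1)[N:9]=[N:7]2>>C[C:3]1=[N:1][CH:5]=[CH:8]CC1.[N:9]#[N:7]`. One class holds both reactions shown: taken from left to right as drawn, either one is a retro-Diels-Alder loss of dinitrogen from the bridged adduct of an azine and an alkene or allene.

The one change between the two structures: the trifluoromethyl member carries a trifluoromethyl group on a ring carbon where the hydrogen member carries a hydrogen. On the left-hand side of each reaction stands one bridged molecule with bridgeheads C3 and C8. Three bridges join them: N1 and C5, N7 and N9, and a two-carbon bridge made of a methylene on C3 and, on C8, the carbon that holds the changed group. On the right-hand side stand two molecules: a six-membered ring containing C3, N1, C5 and C8, and dinitrogen, made of N7 and N9. Both reactions change the same bonds. C3-N7 and N9-C8 break. C3-N1 rises to a double bond, C8-C5 rises to a double bond, C5-N1 drops to a single bond, and N7-N9 rises to a triple bond. The trifluoromethyl group sits on no atom whose bonds change. On both sides the ring carbon holding it is bonded to C8, which puts the group next to C8, and the methylene lies between that carbon and C3.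

A difference of 1.0 kcal/mol or less is too close to call; above that, the lower reaction energy is the more negative or less positive one; only the medium changes; the reaction energies stay electronic and at B3LYP-D3(BJ)/def2-SVP; structures are not part of the comparison: reactants and products are the gas-phase ones in both media; a reaction energy is, for both members, the difference between the separate, relaxed molecules of the two sides, left-hand side subtracted from right-hand side. In the gas phase the trifluoromethyl member shows a reaction energy of -32.7 kcal/mol, the hydrogen member one of -31.6 kcal/mol, so that the trifluoromethyl member lies 1.1 kcal/mol lower. In a conductor-like polarizable continuum model of acetonitrile, -31.1 kcal/mol is computed as the reaction energy of the trifluoromethyl member, -29.0 kcal/mol as that of the hydrogen member, so that the trifluoromethyl member lies 2.1 kcal/mol lower. The hydrogen member's reaction energy less the trifluoromethyl member's equals the energy of an exchange on paper, in which the hydrogen member's reaction runs forwards and the trifluoromethyl member's backwards. The trifluoromethyl member's reaction energy shifts by +1.6 kcal/mol between the gas phase and the conductor-like model of acetonitrile; the hydrogen member's shifts by +2.6 kcal/mol: the difference goes from +1.1 kcal/mol to +2.1 kcal/mol, a change of 1.0 kcal/mol. The count for this class covers 416 pairs built from 385 reactions: by size, reaction energies shift by 2.4 kcal/mol in the median and differences change by 0.3 kcal/mol; eight in ten differences change by no more than 0.7 kcal/mol; a lower member is named in the gas phase in 191 pairs; in the conductor-like model of acetonitrile that member stays lower in 157, gives way in none, and the call is too close in 34; the pairs counted for the class include this pair. On a further pair from this class, the difference in the gas phase serves as the estimate in the conductor-like model of acetonitrile, to within 0.7 kcal/mol eight times out of ten; in 157 of the 191 ranked pairs the lower member stays the same; single reaction energies are shifted at least twice as much, 2.4 kcal/mol against 0.3 kcal/mol in the median; the accuracy of the continuum model is not what these counts test. The rule, applied to this pair, misses by 1.0 kcal/mol, outside the 0.7 kcal/mol allowed; the ranking is the same both times: the trifluoromethyl member lies lower in the gas phase and in the conductor-like model of acetonitrile.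

How often such an estimate holds was counted on some computed cases of the class; for further cases it may hold less often.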